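`C1O[C@H]1/[C:9](=[N:5]/[OH:8])[CH3:6]`

Before trusting any barrier, ask what the step has to do. H6-H8 forms, while C6-H6 breaks and O8-H8 breaks. The reactant `C1O[C@H]1/[C:9](=[N:5]/[OH:8])[CH3:6]` carries a hydroxyl group on N5 and a methyl group, C6, on C9; an epoxide ring hangs on C9 as well and takes no part. The products are `C1O[C@H]1[C:9]([N:5]=[O:8])=[CH2:6]` and `[H][H]`. Along with the loss of the two hydrogens, C6-C9 rises to a double bond, C9-N5 drops to a single bond, and N5-O8 rises to a double bond. At the saddle point the reacting atoms form a ring of six atoms: H8, O8, N5, C9, C6 and H6.

What has to be known next? The saddle point and the minima on both sides were optimised at B3LYP-D3(BJ)/def2-SVP, and every other level named below is a single point on those geometries. How high is the climb, and how does the number move when the level is changed? A convention is needed before any value is quoted: energies are given in electronic energy at B3LYP-D3(BJ)/def2-SVP in the gas phase, unless something else is named, and a barrier is counted from the minimum at the reactant end of the path.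

What does the dispersion term alone do here? The calculation gives a clear reply: at B3LYP-D3(BJ)/def2-SVP, in electronic energy, the D3(BJ) dispersion term lowers the barrier, counted from the minimum at the reactant end of the path, by 1.1 kcal/mol.

What happens on going to another level with a different basis set? According to the calculation, in electronic energy in the gas phase, the change from B3LYP-D3(BJ)/def2-SVP to M06-2X/def2-TZVP//B3LYP-D3(BJ)/def2-SVP raises the barrier, counted from the minimum at the reactant end of the path, by 8.8 kcal/mol.

And the remaining level? Here the calculation finds that in electronic energy in the gas phase, the change from B3LYP-D3(BJ)/def2-SVP to ωB97M-V/def2-TZVP//B3LYP-D3(BJ)/def2-SVP raises the barrier, counted from the minimum at the reactant end of the path, by 7.4 kcal/mol.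

With the shifts told, which barriers stand behind them? The calculation finds that with the saddle point and the minima on both sides kept as optimised at B3LYP-D3(BJ)/def2-SVP, the barrier in electronic energy above the minimum at the reactant end of the path in the gas phase comes to 66.3 kcal/mol at B3LYP-D3(BJ)/def2-SVP, 67.4 kcal/mol at B3LYP/def2-SVP, 75.1 kcal/mol at M06-2X/def2-TZVP and 73.7 kcal/mol at ωB97M-V/def2-TZVP.

What does the step cost between its two ends? At the geometry's own level the calculation gives a 47.6 kcal/mol reaction energy in electronic energy between the minima at the two ends of the path at B3LYP-D3(BJ)/def2-SVP in the gas phase. With the dispersion term left out it gives a 47.2 kcal/mol reaction energy in electronic energy between the minima at the two ends of the path at B3LYP/def2-SVP//B3LYP-D3(BJ)/def2-SVP in the gas phase. The next level yields a 49.9 kcal/mol reaction energy in electronic energy between the minima at the two ends of the path at M06-2X/def2-TZVP//B3LYP-D3(BJ)/def2-SVP in the gas phase. The final single points yield a 49.4 kcal/mol reaction energy in electronic energy between the minima at the two ends of the path at ωB97M-V/def2-TZVP//B3LYP-D3(BJ)/def2-SVP in the gas phase.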